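At the reactant end of the path, before any bond has started to change, the step is drawn as `C[C:7]1=[C:9]([N+](=O)[O-])[CH2:5][S:8](=O)(=O)[CH2:3]1>>C[C:7]([C:9]([N+](=O)[O-])=[CH2:5])=[CH2:3].O=[S:8]=O`. The step drawn here, read from left to right, is a cheletropic loss of sulfur dioxide from a 3-sulfolene to a diene.

Take the left side atom by atom. The reactant is a single five-membered ring, `C[C:7]1=[C:9]([N+](=O)[O-])[CH2:5][S:8](=O)(=O)[CH2:3]1`, and its ring atoms run C7, C9, C5, S8, C3 and back to C7. C7 and C9 are the two ring carbons joined by the double bond. C7 carries a methyl group and C9 carries a nitro group, so each end of that double bond has one substituent, and the two substituents are different. C3 and C5 are ring methylene carbons, each with two hydrogens and each bonded to S8. Among the heavy atoms, C3 is bonded to C7 and S8 alone, and C5 to C9 and S8 alone. C5 stands next to the nitro-bearing C9 and C3 next to the methyl-bearing C7, so the two carbon-sulfur bonds are not alike as drawn. S8 stands between the two methylene carbons and bears two oxygens, each drawn with a double bond.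

On the right side stand two molecules, the diene `[CH2:3]=[C:7](C)[C:9](=[CH2:5])[N+](=O)[O-]` and sulfur dioxide, `O=[S:8]=O`. To get there the sulfur has to leave the ring, so C5-S8 and C3-S8 break, and S8 takes its two oxygens with it. What remains of the ring is a chain of four carbons, C3, C7, C9, C5, and the bonding along it shifts by one place. C5-C9 rises to a double bond, C7-C3 rises to a double bond, and C9-C7 drops to a single bond. The drawn reactant has one carbon-carbon double bond, and the diene has two. No new bond joins atoms that were apart in the reactant: two bonds break, and three bonds along the chain change their order. In the diene, C3 and C5 are the two methylene ends, and the methyl group on C7 and the nitro group on C9 stand on the two inner carbons. The bonds to both groups stay as drawn on each side of the arrow. How far have C5-S8 and C3-S8 come at the saddle point, and where does that place this step among its like?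

Counted from the minimum at the reactant end of the path, the energies are electronic, at B3LYP-D3(BJ)/def2-SVP in the gas phase; how far a bond has come is measured by the share made of its change in Wiberg bond order from end to end of the path. The barrier comes to 21.0 kcal/mol, the reaction energy to +1.3 kcal/mol. The saddle point has C5-S8 at 2.37 Å (bond order 0.31) and C3-S8 at 2.30 Å (bond order 0.34). 58%: so far, on the mean, the two breaking bonds have come at the saddle point; over 408 steps of the class, computed alike, the median is 54%, and the middle eight tenths run from 50% to 58%: this step lies at the upper edge of that span, within a point of its end. Of these steps the half with a reaction energy of +1.1 kcal/mol or under has its saddle points at a median of 54%, the other half at 55%: within a point of each other: in this class the two halves do not part; this step is of the half with the higher reaction energies. Beside two other classes computed alike, from the most downhill on, each with its median reaction energy and the median of how far the bonds have come at its saddle points: a Diels-Alder reaction, 3,848 steps: -34.9 kcal/mol, 35%; a [2+2] cycloaddition of a ketene with an alkene to a cyclobutanone, 53 steps: -28.4 kcal/mol, 41%; this step's class, 408 steps: +1.1 kcal/mol, 54%. On a next step of this step's class allow for 4 points to either side of the class's median: eight of ten or more of its steps lie within that. A basis as small as def2-SVP describes oxidised sulfur poorly. B3LYP-D3(BJ)/def2-SVP puts this step's barrier too low: on the same geometries ωB97M-V/def2-TZVP gives 35.0 kcal/mol. For steps of this kind ωB97M-V/def2-TZVP puts the reaction energy about 13 kcal/mol higher than B3LYP-D3(BJ)/def2-SVP does, which would make it about +14 kcal/mol for this step. At ωB97M-V/def2-TZVP the median reaction energy for this step's class would be about +14 kcal/mol in place of +1.1 kcal/mol.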